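`CO[C:1]1=[CH:9][CH:3]=[CH:4]C1.c1coc([CH:5]=[O:8])n1`

The ring in which the bonds change has six atoms, C1, C9, C3, C4, O8 and C5, and it belongs to the step `CO[C:1]1=[CH:9][CH:3]=[CH:4]C1.c1coc([CH:5]=[O:8])n1>>CO[C@@:1]12C[C@@H:4]([CH:3]=[CH:9]1)[O:8][C@H:5]2c1ncco1`. The step drawn here, read from left to right, is a hetero-Diels-Alder reaction of a diene with a heterodienophile. In the diene, C1 carries the methoxy group and C4 stands at the other end of the four-carbon chain; in the partner, C5 and O8 are the carbon and oxygen of the aldehyde group on the five-membered ring. Two bonds form, C1-C5 and C4-O8. C5-O8 drops to a single bond, C1-C9 and C3-C4 drop to single bonds, and C9-C3 rises to a double bond. The transition state of this path is endo. How high does that saddle point stand above the two molecules, and how does the answer depend on the kind of energy?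

Unless something else is named, barriers are counted from the separated molecules and given in electronic energy, in the gas phase, at ωB97M-V/def2-TZVP//B3LYP-D3(BJ)/def2-SVP. The calculation gives an 18.5 kcal/mol barrier above the separated molecules, in electronic energy at ωB97M-V/def2-TZVP//B3LYP-D3(BJ)/def2-SVP in the gas phase. Next on the ladder comes a 20.1 kcal/mol barrier above the separated molecules, in electronic energy with zero-point energy at ωB97M-V/def2-TZVP//B3LYP-D3(BJ)/def2-SVP in the gas phase. Read as a shift within one level, at B3LYP-D3(BJ)/def2-SVP in the gas phase, electronic energy with zero-point energy in place of electronic energy raises the barrier, counted from the separated molecules, by 1.6 kcal/mol. The next rung holds a 19.4 kcal/mol barrier above the separated molecules, in enthalpy at ωB97M-V/def2-TZVP//B3LYP-D3(BJ)/def2-SVP in the gas phase. Within that one level again, at B3LYP-D3(BJ)/def2-SVP in the gas phase, enthalpy in place of electronic energy moves the barrier, counted from the separated molecules, by 0.9 kcal/mol: the two values count as about the same.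

The activation quantity that enters the rate constant in transition state theory is a thermodynamic potential difference at constant temperature and pressure, taken up to the saddle point. The corresponding rung of the ladder is a 33.4 kcal/mol barrier above the separated molecules, in free energy (harmonic, 1 atm) at ωB97M-V/def2-TZVP//B3LYP-D3(BJ)/def2-SVP in the gas phase. Within one level, at B3LYP-D3(BJ)/def2-SVP in the gas phase, free energy (harmonic, 1 atm) in place of electronic energy raises the barrier, counted from the separated molecules, by 14.9 kcal/mol. A different treatment of the low modes leads to a 34.1 kcal/mol barrier above the separated molecules, in free energy (low modes after Grimme, 1 atm) at ωB97M-V/def2-TZVP//B3LYP-D3(BJ)/def2-SVP in the gas phase. The standard state is the last entry to vary, and the harmonic treatment then stands at a 31.5 kcal/mol barrier above the separated molecules, in free energy (harmonic, 1 M) at ωB97M-V/def2-TZVP//B3LYP-D3(BJ)/def2-SVP in the gas phase. With both changes in place, the figure is a 32.2 kcal/mol barrier above the separated molecules, in free energy (low modes after Grimme, 1 M) at ωB97M-V/def2-TZVP//B3LYP-D3(BJ)/def2-SVP in the gas phase.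

What remains is where the step leads: the bridged product `CO[C@]12C=C[C@H](C1)O[C@H]2c1ncco1`. The step has a reaction energy of 4.9 kcal/mol between the minima at the two ends of the path, in electronic energy at B3LYP-D3(BJ)/def2-SVP in the gas phase. It has a reaction energy of -1.7 kcal/mol between the minima at the two ends of the path, in electronic energy at ωB97M-V/def2-TZVP//B3LYP-D3(BJ)/def2-SVP in the gas phase.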